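The reaction as drawn is `COC(=O)C[C:2]#[N+:1][S-:8].CC(C)(C)[C:5]#[CH:6]>>COC(=O)C[c:2]1[n:1][s:8][c:5](C(C)(C)C)[cH:6]1`. On the left, C2 carries a methylene group, and that methylene leads on to a methyl ester. C2 is triply bonded to N1, and N1 is bonded to the terminal sulfur S8. N1 bears a formal positive charge and S8 a formal negative one. In the alkyne, C5 carries the tert-butyl group and C6 carries the terminal hydrogen. Two new bonds form, C2-C6 and S8-C5. The product `COC(=O)Cc1cc(C(C)(C)C)sn1` contains a five-membered ring of one nitrogen, one sulfur and three carbons. The step drawn here, read from left to right, is a 1,3-dipolar cycloaddition of a nitrile sulfide to an alkyne.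

The forecaster reasoned that the methylene would keep the ester out of conjugation with the dipole, so that the frontier orbitals should stay almost unperturbed. The tert-butyl group was expected to donate weakly into the alkyne and to help its interaction with the dipole. The forecaster thought nitrile sulfides to be high-energy dipoles that fragment easily. The forecaster argued that the step would trade two pi bonds for two sigma bonds and would gain an aromatic ring. A very large driving force should come from that trade. The forecaster concluded that the barrier should be of the kind that reactive dipoles meet at alkynes, and that the reaction energy should be strongly negative.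

The height of the barrier is the next question. As a convention, the level is ωB97M-V/def2-TZVP//B3LYP-D3(BJ)/def2-SVP in the gas phase and the energies are given in electronic energy, unless something else is named; a barrier is counted from the separated molecules. The calculation arrives at a barrier in electronic energy above the separated molecules at ωB97M-V/def2-TZVP//B3LYP-D3(BJ)/def2-SVP in the gas phase that comes to 10.0 kcal/mol. The blind forecast of 15.0 kcal/mol for the barrier in electronic energy above the separated molecules at ωB97M-V/def2-TZVP//B3LYP-D3(BJ)/def2-SVP in the gas phase lies 5.0 kcal/mol over the calculated value.

This one saddle point can also be quoted with other numbers. Keeping the structures of the saddle point and of the minima on both sides as B3LYP-D3(BJ)/def2-SVP gave them, the barrier in electronic energy above the separated molecules in the gas phase is 4.1 kcal/mol at B3LYP-D3(BJ)/def2-SVP, 10.5 kcal/mol at M06-2X/6-311+G(d,p), 4.2 kcal/mol at PBE0-D3(BJ)/def2-SVP, 8.8 kcal/mol at ωB97X-D/def2-SVP and 10.0 kcal/mol at ωB97M-V/def2-TZVP. Three shifts relate these values. In electronic energy in the gas phase, the change from B3LYP-D3(BJ)/def2-SVP to M06-2X/6-311+G(d,p)//B3LYP-D3(BJ)/def2-SVP raises the barrier, counted from the separated molecules, by 6.4 kcal/mol. Next, in electronic energy in the gas phase, the change from B3LYP-D3(BJ)/def2-SVP to ωB97X-D/def2-SVP//B3LYP-D3(BJ)/def2-SVP raises the barrier, counted from the separated molecules, by 4.7 kcal/mol. Finally, in electronic energy in the gas phase, the change from B3LYP-D3(BJ)/def2-SVP to PBE0-D3(BJ)/def2-SVP//B3LYP-D3(BJ)/def2-SVP moves the barrier, counted from the separated molecules, by 0.1 kcal/mol, which counts as about the same.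

The product side comes last. The step has a -80.6 kcal/mol reaction energy in electronic energy between the minima at the two ends of the path at ωB97M-V/def2-TZVP//B3LYP-D3(BJ)/def2-SVP in the gas phase. The path shows a -74.0 kcal/mol reaction energy in electronic energy between the minima at the two ends of the path at B3LYP-D3(BJ)/def2-SVP in the gas phase. The calculation adds a -89.0 kcal/mol reaction energy in electronic energy between the separate, relaxed molecules of the two sides at ωB97M-V/def2-TZVP//B3LYP-D3(BJ)/def2-SVP in the gas phase. Concerning the reaction energy, the blind forecast of -60.0 kcal/mol for the reaction energy in electronic energy between the separate, relaxed molecules of the two sides at ωB97M-V/def2-TZVP//B3LYP-D3(BJ)/def2-SVP in the gas phase lies 29.0 kcal/mol over the calculated value.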